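Student: For `Fc1c(F)c(F)c([N:9]=[N+:1]=[N-:6])c(F)c1F.C[C:2](C(=O)C(F)(F)F)=[CH2:5]>>C[C@@:2]1(C(=O)C(F)(F)F)[N:6]=[N:1][N:9](c2c(F)c(F)c(F)c(F)c2F)[CH2:5]1`, how high is the barrier, and how far does that number differ from one level of theory to another?

Tutor: Start with the bonds that have to be made: N9-C5 and N6-C2. Those are the two new bonds, and no bond is drawn as breaking. N9-N1 drops to a single bond, and C5-C2 drops to a single bond. Now see where these atoms sit in the drawing. N9 is the azide nitrogen that carries the pentafluorophenyl ring, N6 is the terminal nitrogen of the azide, and N1 stands between them. C5 is the methylene end of the alkene, and C2 carries the methyl group and the trifluoroacetyl group. In the product, C2, C5, N9, N1 and N6 make up a five-membered ring, and N6 and N1 share its double bond.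

The step drawn here, read from left to right, is a 1,3-dipolar cycloaddition of an azide to an alkene.

To put a number on this step we need its saddle point. The saddle point and the minima on both sides were optimised at B3LYP-D3(BJ)/def2-SVP. At the saddle point the reacting atoms form a ring of five atoms, and the shape is s-trans: the oxygen of the carbonyl group on C2 stands on the side of its bond to C2 away from the double bond C5-C2. Every other level you meet below is a single point on those same structures. So there are three questions. How high is the barrier at the level of the optimisation? What does each other level give? How far does each one differ from that starting value?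

The setting, unless another is named: electronic energy, B3LYP-D3(BJ)/def2-SVP, the gas phase, with a barrier measured from the separated molecules. The optimised saddle point carries a barrier that comes to 8.6 kcal/mol in electronic energy above the separated molecules at B3LYP-D3(BJ)/def2-SVP in the gas phase. A single point on the same structures yields a barrier that comes to 7.3 kcal/mol in electronic energy above the separated molecules at B3LYP-D3(BJ)/6-31G(d)//B3LYP-D3(BJ)/def2-SVP in the gas phase. Next stands a barrier that comes to 8.5 kcal/mol in electronic energy above the separated molecules at PBE0-D3(BJ)/def2-SVP//B3LYP-D3(BJ)/def2-SVP in the gas phase. The calculation then gives a barrier that comes to 11.6 kcal/mol in electronic energy above the separated molecules at M06-2X/6-31G(d)//B3LYP-D3(BJ)/def2-SVP in the gas phase. The final single point brings a barrier that comes to 13.4 kcal/mol in electronic energy above the separated molecules at M06-2X/6-311+G(d,p)//B3LYP-D3(BJ)/def2-SVP in the gas phase.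

And the energy of the whole step, from the two reactants to the ring? For the optimised minima there is a reaction energy of -22.2 kcal/mol in electronic energy between the separate, relaxed molecules of the two sides at B3LYP-D3(BJ)/def2-SVP in the gas phase. The first single point has a reaction energy of -23.5 kcal/mol in electronic energy between the separate, relaxed molecules of the two sides at B3LYP-D3(BJ)/6-31G(d)//B3LYP-D3(BJ)/def2-SVP in the gas phase. Then comes a reaction energy of -29.9 kcal/mol in electronic energy between the separate, relaxed molecules of the two sides at PBE0-D3(BJ)/def2-SVP//B3LYP-D3(BJ)/def2-SVP in the gas phase. After it stands a reaction energy of -28.8 kcal/mol in electronic energy between the separate, relaxed molecules of the two sides at M06-2X/6-31G(d)//B3LYP-D3(BJ)/def2-SVP in the gas phase. The final single point ends with a reaction energy of -25.2 kcal/mol in electronic energy between the separate, relaxed molecules of the two sides at M06-2X/6-311+G(d,p)//B3LYP-D3(BJ)/def2-SVP in the gas phase.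

Now to the third question, with each level set against the level of the optimisation, in the same order as before.

In electronic energy in the gas phase, the change from B3LYP-D3(BJ)/def2-SVP to B3LYP-D3(BJ)/6-31G(d)//B3LYP-D3(BJ)/def2-SVP lowers the barrier, counted from the separated molecules, by 1.3 kcal/mol. For the next level, in electronic energy in the gas phase, the change from B3LYP-D3(BJ)/def2-SVP to PBE0-D3(BJ)/def2-SVP//B3LYP-D3(BJ)/def2-SVP moves the barrier, counted from the separated molecules, by 0.1 kcal/mol: the two values count as about the same. Moving on, in electronic energy in the gas phase, the change from B3LYP-D3(BJ)/def2-SVP to M06-2X/6-31G(d)//B3LYP-D3(BJ)/def2-SVP raises the barrier, counted from the separated molecules, by 3.0 kcal/mol. And for the final level, in electronic energy in the gas phase, the change from B3LYP-D3(BJ)/def2-SVP to M06-2X/6-311+G(d,p)//B3LYP-D3(BJ)/def2-SVP raises the barrier, counted from the separated molecules, by 4.8 kcal/mol.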